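Let us start with what is drawn. On one side we have `COC(=O)C[N+:9](=[CH2:4])[O-:2]`: O2 carries the formal negative charge, N9 the positive one, and C4 is a bare methylene end. N9 also bears a methylene group that leads on to a methyl ester. On the other side stands `O=C1OC[CH:5]=[CH:6]1`, a five-membered lactone whose ring holds the C6-C5 double bond. C6 sits next to the lactone carbonyl, and C5 sits next to the ring methylene that is attached to the ring oxygen. In the product `COC(=O)C[N:9]1[CH2:4][C@H:6]2C(=O)OC[C@H:5]2[O:2]1` the bonds C4-C6 and O2-C5 are new bonds. The reacting atoms make a ring of five atoms at the exo transition state.

What would one say from the structures alone? The forecaster reasoned that the open methylene end C4 should attack C6 easily. It thought that the lactone carbonyl should make the alkene a good partner, so the barrier was expected to lie below that of plain alkyl-substituted alkenes. For the reaction energy, the forecaster argued that two new sigma bonds paid for by two pi bonds should release plenty of energy. It expected the fusion of the new ring onto the lactone to take some of that back.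

Now we need a convention: unless something else is named, an energy here is an electronic energy at ωB97M-V/def2-TZVP on geometries from B3LYP-D3(BJ)/def2-SVP in the gas phase, and a barrier is counted from the separated molecules. For this saddle point the calculation finds a barrier in electronic energy above the separated molecules at ωB97M-V/def2-TZVP//B3LYP-D3(BJ)/def2-SVP in the gas phase that comes to 6.3 kcal/mol. On that height, the blind forecast of 14.0 kcal/mol for the barrier in electronic energy above the separated molecules at ωB97M-V/def2-TZVP//B3LYP-D3(BJ)/def2-SVP in the gas phase was 7.7 kcal/mol too high. The blind forecast of -32.0 kcal/mol for the reaction energy in electronic energy between the separate, relaxed molecules of the two sides at ωB97M-V/def2-TZVP//B3LYP-D3(BJ)/def2-SVP in the gas phase was 4.2 kcal/mol too high.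

The same saddle point carries other numbers, so we walk through the kinds of energy. As a start, going from electronic energy to electronic energy with zero-point energy at B3LYP-D3(BJ)/def2-SVP in the gas phase raises the barrier, counted from the separated molecules, by 1.8 kcal/mol. The enthalpy of activation is the difference in heat content between the transition state and the reactants, thermal terms included. With it we write down a barrier in enthalpy above the separated molecules at ωB97M-V/def2-TZVP//B3LYP-D3(BJ)/def2-SVP in the gas phase that comes to 7.4 kcal/mol. Next on the board, going from electronic energy to free energy (harmonic, 1 atm) at B3LYP-D3(BJ)/def2-SVP in the gas phase raises the barrier, counted from the separated molecules, by 15.0 kcal/mol. Treating the low modes after Grimme leaves us with a barrier in free energy (low modes after Grimme, 1 atm) above the separated molecules at ωB97M-V/def2-TZVP//B3LYP-D3(BJ)/def2-SVP in the gas phase that comes to 21.9 kcal/mol. Changing the standard state as well, we arrive at a barrier in free energy (low modes after Grimme, 1 M) above the separated molecules at ωB97M-V/def2-TZVP//B3LYP-D3(BJ)/def2-SVP in the gas phase that comes to 20.0 kcal/mol.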